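In `[CH3:8][OH:4].C/[CH:7]=[N:2]/C>>[CH2:8]=[O:4].C[CH2:7][NH:2]C`, the reacting carbon C8 of methanol, `[CH3:8][OH:4]`, carries three hydrogens, H8 among them, and the hydroxyl group O4-H4, while C7 of the imine, `C/[CH:7]=[N:2]/C`, carries a methyl group and one hydrogen, and its double-bond partner N2 carries a methyl group. As drawn, from left to right, this step is an uncatalysed transfer of two hydrogens from an alcohol to an imine. On the product side stand formaldehyde, `[CH2:8]=[O:4]`, and ethylmethylamine, `C[CH2:7][NH:2]C`. Two bonds are new on that side, H8-C7 and H4-N2, and two are gone, H8-C8 and O4-H4. H8 passes from C8 to C7, and H4 passes from O4 to N2. C8-O4 rises to a double bond, and C7-N2 drops to a single bond. C8 emerges as a carbonyl carbon bearing two hydrogens, and C7 as the methylene carbon of an ethyl group on N2. The comparison is of electronic energies in the gas phase; both levels are run on one set of geometries, from B3LYP-D3(BJ)/def2-SVP; by reaction energy is meant the difference between the separate, relaxed molecules of the two sides. For this step the calculation gives a reaction energy of 0.1 kcal/mol at B3LYP-D3(BJ)/def2-SVP and of 2.4 kcal/mol at B3LYP-D3(BJ)/def2-TZVP: a shift of +2.3 kcal/mol. For this class (168 counted steps), shifts run from +1.2 kcal/mol to +3.2 kcal/mol in eight cases of ten, with a median of +2.1 kcal/mol; among those counted, this step lies inside that span. For a further step in this class, the reaction energy at B3LYP-D3(BJ)/def2-TZVP is estimated as the one at B3LYP-D3(BJ)/def2-SVP plus 2.1 kcal/mol, with a margin of 1.1 kcal/mol, as far as that span reaches from the median; such a margin covers the move from one level to the other and says nothing of the error left at the second. On this step: 0.1 kcal/mol plus 2.1 kcal/mol gives 2.2 kcal/mol; the calculation at B3LYP-D3(BJ)/def2-TZVP has 2.4 kcal/mol; 0.2 kcal/mol apart, inside the margin.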